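`C[C:1]1=[N+:8]([O-:2])CCC1.C[N:3]=[CH2:4]`

The question is what barrier this step has in each of two kinds of calculation, where it stands in its class, and what to allow for on a next step of that class.

A methyl group sits on C1 and another on N3 in the reaction as drawn, `C[C:1]1=[N+:8]([O-:2])CCC1.C[N:3]=[CH2:4]>>C[C@:1]12CCC[N:8]1[O:2][N:3](C)[CH2:4]2`. The step drawn here, read from left to right, is a 1,3-dipolar cycloaddition of a nitrone to an imine. This way round is one of two ways in which these two partners could add; calculation alone does not settle which way such partners take in an experiment.

In `C[C:1]1=[N+:8]([O-:2])CCC1`, C1 is double-bonded to N8, which carries a formal positive charge and bears O2, the atom with the formal negative charge. C1 and N8 are neighbours in a five-membered ring completed by three methylene groups. In `[CH2:4]=[N:3]C`, N3 is double-bonded to C4, a methylene end. Two bonds form: C1-C4 joins the ring carbon of the nitrone to the methylene end of the imine, and O2-N3 joins the oxygen to the imine nitrogen. C1-N8 drops to a single bond, and C4-N3 drops to a single bond. The product has a new five-membered ring of C1, C4, N3, O2 and N8, which shares C1-N8 with the ring of the nitrone. C1 now bears its methyl group, C4, N8 and a ring methylene group, and is drawn in one configuration. N3 bears its methyl group, C4 and O2, and N8 and O2 carry no formal charge.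

Counted from the separated molecules: electronic energies, gas phase, geometries from B3LYP-D3(BJ)/def2-SVP throughout. The path computed for this step runs through the endo saddle point, though the exo one is lower in energy. 20.9 kcal/mol at B3LYP-D3(BJ)/def2-SVP, 26.8 kcal/mol at B3LYP-D3(BJ)/def2-TZVP: this step's barrier moves by +5.9 kcal/mol between the two. For that change the class's median is +5.2 kcal/mol over 65 steps computed alike; eight of ten lie between +4.1 kcal/mol and +6.7 kcal/mol; this step lies inside that span. For a next step of this class computed alike, add the class's median to its barrier at B3LYP-D3(BJ)/def2-SVP and allow 1.5 kcal/mol either way for the barrier at B3LYP-D3(BJ)/def2-TZVP: in the class itself that held for eight of ten or more of the steps. The bare distance between this step's two barriers is 5.9 kcal/mol; the class's median added gives a sum of 26.1 kcal/mol, 0.7 kcal/mol away: within the allowance. The 65 steps counted do not include this step.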